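Notes to self, reading the drawing: in `COC(OC)[C:6]1=[CH:4][CH:7]=[CH:1][S:5][C:3]1(C)C>>COC(OC)[C:6](/[CH:4]=[CH:7]\[CH:1]=[S:5])=[C:3](C)C`, C3 carries two methyl groups, and its ring neighbour C6 carries a dimethoxymethyl group, which is a carbon with one hydrogen and two methoxy groups.

The step drawn here, read from left to right, is a six-electron ring opening of a 2H-thiopyran, in which the bond from sulfur to the saturated ring carbon breaks, to an open-chain thiocarbonyl compound with a cis middle double bond.

The reactant has six ring atoms, running S5, C1, C7, C4, C6, C3 and back to S5. S5 is bonded to C1 and C3 and carries no hydrogen. C1, C7 and C4 each carry one hydrogen. C3 also has no hydrogen: its four neighbours are S5, C6 and the two methyl carbons. The ring's two double bonds are C6-C4 and C7-C1, and the single bond C4-C7 links them. The one sigma bond lost is S5-C3, which breaks. The three double bonds of the reactant's new partners are then easy to name: C3-C6 rises to a double bond, C4-C7 rises to a double bond and S5-C1 rises to a double bond. C6-C4 and C7-C1 each drop to a single bond. In the product, S5 is a chain end with C1 as its one neighbour, and C3 is a second chain end, carrying its two methyl groups on the new alkene carbon.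

Measured from the reactant at its lowest located minimum, the two barriers share one level, B3LYP-D3(BJ)/def2-SVP, which also gave geometries and harmonic frequencies; the gas counts as ideal, 1 atm, 298.15 K; in this class one molecule passes through the saddle point. A free energy of activation holds more than the electronic barrier: the changes in zero-point energy and thermal enthalpy, and the entropy change times minus the temperature. This step has an electronic barrier of 24.2 kcal/mol; in free energy it stands at 21.6 kcal/mol: a correction of -2.6 kcal/mol. A lone molecule gives up neither its translation nor much of its rotation on the way up, so the entropy term stays small: -1.1 kcal/mol. Over 53 counted steps of the class: a median correction of -1.6 kcal/mol, -2.2 kcal/mol to -1.4 kcal/mol for four in five; this step's correction lies under that range. With 1.6 kcal/mol taken off, the electronic barrier met the barrier in free energy within 0.6 kcal/mol in at least four of five counted steps; the same serves for a further step of the class. Here: 24.2 kcal/mol less 1.6 kcal/mol leaves 22.6 kcal/mol, against 21.6 kcal/mol computed: 1.0 kcal/mol apart, outside the margin.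

How often such an estimate holds was counted on some computed cases of the class; for further cases it may hold less often.

On the same geometries the more reliable ωB97M-V/def2-TZVP gives this step an electronic barrier of 32.4 kcal/mol.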